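`c1ccc([N+:3](=[CH2:8])[O-:6])cc1.N#C[C:9](C#N)=[CH2:2]`

Student: When these two molecules join into a ring, what happens to the bonds along the way, and how high is the climb?

Tutor: Start with the bonds. Two new bonds have to be made: C8-C2 forms, and O6-C9 forms. Look at where these atoms sit in the drawn structures. One partner is `c1ccc([N+:3](=[CH2:8])[O-:6])cc1`. Its nitrogen N3 carries a phenyl group and a formal positive charge, it is drawn with a double bond to the methylene carbon C8, and it holds the oxygen O6 with a formal negative charge. The other partner is `N#C[C:9](C#N)=[CH2:2]`. Here the methylene carbon C2 is drawn with a double bond to C9, and C9 bears both cyano groups. In the product `N#C[C:9]1(C#N)[O:6][N:3](c2ccccc2)[CH2:8][CH2:2]1` these atoms make up a five-membered ring. C8-N3 drops to a single bond, and C2-C9 drops to a single bond as well. In the product the formal charges on nitrogen and oxygen are gone.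

That leaves open questions. Where along the path does the transition state lie? Do the carbon-carbon bond and the carbon-oxygen bond close together, or one after the other? How high is the barrier?

Two conventions are needed for walking the path. On bond orders: the bond orders are of Wiberg's kind, in the IAO basis. On energies: unless something else is named, an energy here is an electronic energy at B3LYP-D3(BJ)/def2-SVP in the gas phase, and a barrier is counted from the complex of the two partners.

Now walk from the reactant end. The things to watch are the two gaps, one between the two methylene carbons and one between the oxygen and the carbon with the cyano groups. On the climb, at 25% of the stretch of the path in which the bonds change the electronic energy at B3LYP-D3(BJ)/def2-SVP in the gas phase is 4.0 kcal/mol above the complex of the two partners, with C8-C2 at 2.14 Å (bond order 0.38), O6-C9 at 2.49 Å (0.14). As for the top of the path, the transition state comes at 29% of the stretch of the path in which the bonds change.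

Next, look beyond the top and ask again how each gap stands and what the energy is there. In the calculation, at 51% of the stretch of the path in which the bonds change the electronic energy at B3LYP-D3(BJ)/def2-SVP in the gas phase is 2.4 kcal/mol below the complex of the two partners, with C8-C2 at 1.66 Å (bond order 0.84), O6-C9 at 2.35 Å (0.29).

Compare for yourself the two lengths and the two bond orders at these two places. On the sequence of the two closures, along the path C8-C2 changes before O6-C9. On the form of the whole path, the path runs in two stages through a single transition state, with no minimum between them.

What remains is the height of the climb. The path itself has a 4.1 kcal/mol barrier in electronic energy above the complex of the two partners at B3LYP-D3(BJ)/def2-SVP in the gas phase. A second evaluation of the same geometries yields an 8.4 kcal/mol barrier in electronic energy above the complex of the two partners at ωB97M-V/def2-TZVP//B3LYP-D3(BJ)/def2-SVP in the gas phase.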